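What the forecaster could see was the pair of drawn structures, the bonds that change between them, and the method and medium to be used; what it could not see was any number of the calculation. The reactant is `CC[C:5](=O)[CH:8]=[O:3]`. In it the ketone carbon C5 carries an ethyl group and its own carbonyl oxygen, and it is bonded to the aldehyde carbon C8, which bears one hydrogen and is doubly bonded to O3. The product is `CC[C:5](=O)[O+:3]=[CH-:8]`. There C5 keeps its ethyl group and its carbonyl oxygen but is attached to O3, while C8 keeps its hydrogen and has O3 as its only heavy neighbour; as drawn, O3 carries a formal positive charge and C8 a formal negative one. Between the two pictures C5-O3 forms and C5-C8 breaks. The three reacting atoms C5, C8 and O3 make up a ring of three atoms at the transition state.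

The forecaster reasoned that the step is a shift of the acyl group from the aldehyde carbon to the aldehyde oxygen, giving a carbene that carries one hydrogen and an acyloxy oxygen. It reasoned that the oxygen lone pair would stabilise the carbene centre, but that this help would be weakened because the same oxygen is also conjugated with the neighbouring carbonyl group. The product was therefore expected to lie high above the reactant. The forecaster thought that the way back should be fairly easy for an acyl group, because the acyl carbon has a low-lying empty orbital that could accept the carbene lone pair. The forward barrier was guessed by setting this reverse barrier on top of the expected reaction energy. The forecaster argued that the carbonyl oxygen on C5 would help to spread charge in the migrating group, and that the ethyl group should count for little. Because the step was expected to cost so much energy, the forecaster concluded that the transition state should be late. It pictured the acyl carbon bridging the former aldehyde bond, with C5-C8 expected to be clearly stretched beyond a single bond. The new contact C5-O3 was expected to be fairly short, though beyond an ester-type single bond, and the breaking bond was expected to be the longer of the two.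

The data set of Grambow, Pattanaik and Green gives the saddle point and the energies at ωB97X-D3/def2-TZVP: electronic energies with zero-point energy in the gas phase, each side as the set optimised it. Ours, at B3LYP-D3(BJ)/def2-SVP on the set's geometries, are the bond orders (Wiberg, IAO basis), the IAO charges and any energy named at that level. The set checked that the motion of the imaginary mode fits the bonds that change, and it reports no path followed down from the saddle point.

The geometry comes first. In the optimised structures the bond that breaks shows a C5-C8 distance of 1.54 Å in the reactant, and the saddle point has a C5-C8 distance of 1.82 Å at the transition state. For this breaking bond, the forecast of 2.00 Å for C5-C8 was 0.18 Å too long. The bond that forms shows a C5-O3 distance of 1.57 Å, to be set beside a C5-O3 distance of 1.44 Å in the product. The blind forecast of 1.75 Å for C5-O3 at the transition state was 0.18 Å too long. The vibrational analysis of the saddle point gives a single imaginary frequency of 570i cm-1.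

The bond orders describe the same three-membered arrangement in another way. The calculation finds C5-O3 with a bond order of 0.58 at the transition state and C5-C8 with a bond order of 0.44. The third side of the ring appears as C8-O3 with a bond order of 1.64. The charges of the reacting atoms can be set side by side for the two pictures. The aldehyde carbon carries 0.22 e on C8 in the reactant and -0.01 e on C8 at the transition state. The acyl carbon has 0.33 e on C5 in the reactant and 0.49 e on C5 at the transition state. On the oxygen sit -0.34 e on O3 in the reactant and -0.27 e on O3 at the transition state.

How far have the two bonds come at the saddle point? Expressed as shares, C5-O3 has made 65% of its change in bond order, and C5-C8 has made 53% of its change in bond order. The mean follows from these shares: on average the two forming and breaking bonds stand at 59% of their change in bond order. As to the position of the saddle point, the blind forecast that the transition state would be late does not hold: the saddle point is central.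

The energies close the account. The product side is described by a reaction energy that comes to 53.3 kcal/mol. For the way back the data set has a 12.4 kcal/mol reverse barrier above the product. The forward direction shows a barrier above the reactant that comes to 65.7 kcal/mol. On this height, the blind forecast of 80.0 kcal/mol for the barrier was 14.3 kcal/mol too high.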